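Which bonds change in the step `CC(C)C[C:1]1=[CH:3][C@@H:9](C)[C:2](=[O:5])[CH2:4]1>>CC(C)C[C:1](/[CH:3]=[CH:9]/C)=[CH2:4].[C-:2]#[O+:5]`, and how high is its barrier?

Two bonds break, C9-C2 and C4-C2. C9-C3 rises to a double bond, C1-C4 rises to a double bond, C3-C1 drops to a single bond and C2-O5 rises to a triple bond. No bond forms between atoms that were apart in the reactant: every bond that changes order joins a pair of neighbours already bonded in the drawn ring ketone.

The reactant `CC(C)C[C:1]1=[CH:3][C@@H:9](C)[C:2](=[O:5])[CH2:4]1` is a five-membered ring made of C1, C3, C9, C2 and C4. C1 carries the isobutyl group and is doubly bonded to C3, which bears one hydrogen. C9 is a stereocentre with a methyl group and one hydrogen. C2 is the ketone carbon, doubly bonded to O5 and flanked by C9 and C4. C4 is a methylene group between C2 and C1.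

C2 is held to the ring by exactly two bonds, and these are the two that break, so C2 and O5 leave as one unit, carbon monoxide, `[C-]#[O+]`. The remaining atoms open into the chain C4, C1, C3, C9, which is the product `[CH2:4]=[C:1](/[CH:3]=[CH:9]/C)CC(C)C`. No hydrogen changes its atom. C4 is now a terminal methylene group, C1 still carries the isobutyl group, and C9 still carries the methyl group. The double bonds of this diene lie at C1-C4 and C9-C3, linked through C3-C1, and the one at C9-C3 is drawn trans, so C9 is a stereocentre no longer. One molecule has become two.

The height of the saddle point between these structures is the next thing to find.

Energies are electronic, at B3LYP-D3(BJ)/def2-SVP; the barrier is counted from the minimum at the reactant end of the path; each number in a solvent rests on single points at the gas-phase geometries and is set against the gas phase; 0.5 kcal/mol or less counts as about the same. The calculation finds a barrier of 52.5 kcal/mol in the gas phase for this step. With the conductor-like model, acetonitrile raises the barrier by 2.1 kcal/mol; toluene raises it by 1.1 kcal/mol. With SMD, acetonitrile raises the barrier by 3.4 kcal/mol; toluene raises it by 2.5 kcal/mol. For toluene SMD leaves the barrier 1.4 kcal/mol above the conductor-like model's, the larger of the two gaps between the models. The charges are IAO charges. The labelled atoms are the ring atoms of the reactant as drawn, C1, C2, C3, C4 and C9, and the ketone oxygen O5, and at them C9-C2 and C4-C2 break, C9-C3 and C1-C4 rise to double bonds, C3-C1 drops to a single bond and C2-O5 rises to a triple bond. Signs aside, the labelled atoms bear 0.40 e less charge at the transition state than at the reactant end of the path. Take 100 steps computed alike whose labelled atoms bear over 0.10 e less charge, signs aside, at the transition state: acetonitrile in the conductor-like model lowers the barrier in 31 of them, leaves it about the same in 36 and raises it in 33; this step is among the 33 with the higher barrier; in SMD acetonitrile raises this step's barrier.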